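`COC(=O)[C:1]1=[CH:2][CH:8]=[CH:6][CH2:5][S:7]1>>COC(=O)[C:1](/[CH:2]=[CH:8]\[CH:6]=[CH2:5])=[S:7]`

`Clc1ccc([C:1]2=[CH:2][CH:8]=[CH:6][CH2:5][S:7]2)cc1>>Clc1ccc([C:1](/[CH:2]=[CH:8]\[CH:6]=[CH2:5])=[S:7])cc1`

Taken from left to right as drawn, the one reaction is a six-electron ring opening of a 2H-thiopyran, in which the bond from sulfur to the saturated ring carbon breaks, to an open-chain thiocarbonyl compound with a cis middle double bond and so is the other.

The ring is common ground: the methoxycarbonyl member and the 4-chlorophenyl member each have on the left-hand side a six-membered ring of one sulfur and five carbons, holding two carbon-carbon double bonds. The labels are the same in both: the ring runs S7, C1, C2, C8, C6, C5 and back to S7, and C5 is the saturated carbon. On the right-hand side each member is an open chain with S7 at one end and a methylene end at C5. S7-C5 breaks, and the right-hand side has no new link between atoms that were unconnected on the left. S7-C1, C8-C2 and C5-C6 each rises to a double bond, while C2-C1 and C6-C8, the two double bonds of the ring, each drops to a single bond. The one group that is changed stands on C1: a methoxycarbonyl group, joined through its carbonyl carbon, in the methoxycarbonyl member, and a 4-chlorophenyl group, joined through the ring carbon opposite the chlorine, in the 4-chlorophenyl member. On both sides it stands on C1, an atom whose bonds change. On the left-hand side C1 is bonded to S7, one end of the bond that breaks; on the right-hand side C1 is the thiocarbonyl carbon at the sulfur end of the chain.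

Neither the kind of energy nor the level changes: each number is an electronic reaction energy at B3LYP-D3(BJ)/def2-SVP; both reaction energies are defined alike: the difference between the reactant and the product, each at its lowest located minimum, with the left-hand side subtracted; structures are not part of the comparison: reactants and products are the gas-phase ones in both media; which member has the lower, that is the more negative, reaction energy is said only for differences above 1.0 kcal/mol.

For the reaction energy in the gas phase the calculation returns 19.2 kcal/mol for the methoxycarbonyl member and 15.5 kcal/mol for the 4-chlorophenyl member, so that the 4-chlorophenyl member lies 3.7 kcal/mol lower.

The reaction energies in a conductor-like polarizable continuum model of toluene are 19.3 kcal/mol (the methoxycarbonyl member) and 15.2 kcal/mol (the 4-chlorophenyl member); the difference comes to 4.1 kcal/mol, and the lower value belongs to the 4-chlorophenyl member.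

Subtracting the methoxycarbonyl member's reaction energy from the 4-chlorophenyl member's gives the energy of a formal exchange: the 4-chlorophenyl member's reaction forwards, the methoxycarbonyl member's backwards.

On going from the gas phase to the conductor-like model of toluene the reaction energy of the methoxycarbonyl member shifts by +0.1 kcal/mol, the one of the 4-chlorophenyl member by -0.3 kcal/mol; that takes the difference from -3.7 kcal/mol to -4.1 kcal/mol: a change of 0.4 kcal/mol.

For this class the count runs over 222 pairs, which draw on 205 reactions: 0.3 kcal/mol is the median size of a difference's change, 0.7 kcal/mol that of a reaction energy's shift; in eight pairs out of ten the change is 0.6 kcal/mol or less; a lower member can be named in the gas phase in 181 pairs: in the conductor-like model of toluene the same member is lower in 177, the other in none, and the call is too close in 4; that count includes this pair.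

On a further pair from this class, the difference in the gas phase is kept as the estimate in the conductor-like model of toluene, with 0.6 kcal/mol either way covering eight cases out of ten; of the 181 ranked pairs the ranking survives in 177; one reaction energy alone shifts by 0.7 kcal/mol in the median, at least double the 0.3 kcal/mol of a difference; what is measured is the change of medium, not the error of the continuum model.

Held against that rule, this pair's difference changes by 0.4 kcal/mol, within the rule's 0.6 kcal/mol; and the 4-chlorophenyl member keeps the lower reaction energy from the gas phase to the conductor-like model of toluene.

How often such an estimate holds was counted on some computed cases of the class; for further cases it may hold less often.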